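Notes to self on the trifluoromethyl lactone fragmentation. What the forecaster could see: the drawn structures, the list of bonds that change, the level of theory and the medium. What it could not see: any computed energy, length, bond order or charge.

The structures come before anything else. The reactant is `O=C1OC[C@H]1C(F)(F)F`, with labels `O=[C:4]1[O:9][CH2:7][C@H:3]1C(F)(F)F`. It is a four-membered ring made of the carbonyl carbon C4, the ring oxygen O9, the methylene carbon C7 and the carbon C3, which bears the trifluoromethyl group. The products are `O=[C:4]=[O:9]` and `[CH2:7]=[CH:3]C(F)(F)F`. To get there C3-C4 breaks and C7-O9 breaks. C3-C7 rises to a double bond, and O9-C4 rises to a double bond. No atom is handed over from one fragment to the other; the ring just comes apart into two molecules.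

Now the forecast, retold briefly. The forecaster reasoned that opening a small ring should make the fragmentation easier than that of an open ester. It also reasoned that giving up two sigma bonds would still be costly, since the new pi bonds would be only partly there at the top. The forecaster pictured some charge separation at the transition state, with positive character expected on C7 and carboxylate character expected on the C4 fragment. It thought the trifluoromethyl group on C3 would penalise positive charge nearby and would make C3-C4 reluctant to release electron density. The forecaster concluded that this group should push the barrier up relative to the unsubstituted parent. On geometry, the forecaster expected both breaking bonds to be stretched clearly past normal lengths yet still short of separation. It expected C7-O9 to be the more stretched of the two, because the oxygen could carry the departing electron pair while C4 would already begin to straighten toward its product shape. The forecaster judged that such a geometry should place the transition state in the middle of the path.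

On to the calculation, geometry before energy. As a starting point, the optimised ring has C3-C4 measuring 1.54 Å at the reactant end of the path and C7-O9 measuring 1.46 Å. As to the course of the reaction, the path runs in one stage. At the saddle point the carbon-carbon bond comes out as C3-C4 measuring 1.92 Å at the transition state. The forecast of 2.05 Å for C3-C4 is 0.13 Å longer than the calculated value and counts as a hit. The carbon-oxygen bond of the ring is found as C7-O9 measuring 2.00 Å. For this second length, the forecast of 2.15 Å for C7-O9 is 0.15 Å longer than the calculated value and counts as a hit.

Next question: how far have the bonds come at that point? A convention to fix for these notes: by bond order is meant the Wiberg bond order in the IAO basis, by charge the IAO charge, at B3LYP-D3(BJ)/def2-SVP. The two bonds that build up show a C3-C7 bond order of 1.29 at the transition state and an O9-C4 bond order of 1.48. For the breaking pair, C3-C4 stands at 53% of its change in bond order, and C7-O9 stands at 66% of its change in bond order. On average the two breaking bonds stand at 60% of their change in bond order. The same analysis yields a synchronicity of 0.89 at the transition state. On where the saddle point lies along the path: the blind forecast that the transition state would be central holds: this is a central transition state.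

Charges, reactant beside saddle point for each atom. C3 carries -0.24 e on C3 at the reactant end of the path and -0.32 e on C3 at the transition state. O9 carries -0.35 e on O9 at the reactant end of the path and -0.44 e on O9 at the transition state.

Last, the energies. Convention for everything below: what follows is electronic energy at ωB97M-V/def2-TZVP on geometries from B3LYP-D3(BJ)/def2-SVP in the gas phase wherever nothing else is named, with each barrier counted from the reactant at its lowest located minimum. For the overall balance the calculation gives a reaction energy of -12.0 kcal/mol in electronic energy between the separate, relaxed molecules of the two sides at ωB97M-V/def2-TZVP//B3LYP-D3(BJ)/def2-SVP in the gas phase. A check on the medium: going from the gas phase to the SMD (solvation model based on density) continuum model of acetonitrile at B3LYP-D3(BJ)/def2-SVP, in electronic energy, moves the barrier, counted from the reactant at its lowest located minimum, by 0.2 kcal/mol, which counts as about the same. A check with another functional has a barrier in electronic energy above the reactant at its lowest located minimum at M06-2X/def2-TZVP//B3LYP-D3(BJ)/def2-SVP in the gas phase that comes to 44.5 kcal/mol. The reference number for these notes is a barrier in electronic energy above the reactant at its lowest located minimum at ωB97M-V/def2-TZVP//B3LYP-D3(BJ)/def2-SVP in the gas phase that comes to 43.2 kcal/mol. Set against that value, the blind forecast of 45.0 kcal/mol for the barrier in electronic energy above the reactant at its lowest located minimum at ωB97M-V/def2-TZVP//B3LYP-D3(BJ)/def2-SVP in the gas phase lies 1.8 kcal/mol over the calculated value and counts as a hit.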